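One bond has to be made and none has to be broken in `C[C:8](C(=[OH+])[C:2](C)=[CH2:5])=[CH2:7]>>C[C+:8]1C(O)=[C:2](C)[CH2:5][CH2:7]1`: C7-C5 forms between the two methylene ends. C7-C8 drops to a single bond, and C2-C5 drops to a single bond as well. In the reactant `[CH2:7]=[C:8](C)C(=[OH+])[C:2](=[CH2:5])C` the protonated carbonyl group stands between two arms, each with a methyl group on its inner carbon, C8 and C2, and a methylene end, C7 and C5. The product `C[C:2]1=C(O)[C+:8](C)[CH2:7][CH2:5]1` holds a five-membered ring. The ring carbon between C2 and C8 carries the hydroxyl group and is doubly bonded to C2. The formal positive charge stands on oxygen in the reactant and on C8 in the product. The step drawn here, read from left to right, is a Nazarov cyclisation.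

How high is the saddle point between these two structures? What becomes of that height when the bare electronic energy gives way to zero-point energy, enthalpy and free energy, and when the low modes and the standard state are treated in another way? What follows is electronic energy at ωB97M-V/def2-TZVP on geometries from B3LYP-D3(BJ)/def2-SVP in the gas phase wherever nothing else is named, with each barrier counted from the reactant at its lowest located minimum.

The closure of C7-C5 has to pass a barrier in electronic energy above the reactant at its lowest located minimum at ωB97M-V/def2-TZVP//B3LYP-D3(BJ)/def2-SVP in the gas phase that comes to 12.4 kcal/mol. With zero-point energy counted, the same saddle point presents a barrier in electronic energy with zero-point energy above the reactant at its lowest located minimum at ωB97M-V/def2-TZVP//B3LYP-D3(BJ)/def2-SVP in the gas phase that comes to 11.4 kcal/mol. The next kind of energy, enthalpy, yields a barrier in enthalpy above the reactant at its lowest located minimum at ωB97M-V/def2-TZVP//B3LYP-D3(BJ)/def2-SVP in the gas phase that comes to 11.1 kcal/mol. Going from electronic energy to enthalpy at B3LYP-D3(BJ)/def2-SVP in the gas phase lowers the barrier, counted from the reactant at its lowest located minimum, by 1.3 kcal/mol. Free energy comes next, and here the calculation places a barrier in free energy (harmonic, 1 atm) above the reactant at its lowest located minimum at ωB97M-V/def2-TZVP//B3LYP-D3(BJ)/def2-SVP in the gas phase that comes to 11.6 kcal/mol. Going from electronic energy to free energy (harmonic, 1 atm) at B3LYP-D3(BJ)/def2-SVP in the gas phase moves the barrier, counted from the reactant at its lowest located minimum, by 0.8 kcal/mol, which counts as about the same.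

The treatment of low modes after Grimme gives each vibration an entropy between that of a harmonic oscillator and that of a free rotor, closer to the rotor the softer the vibration, while zero-point energy and enthalpy stay harmonic. With this treatment of the low modes, the saddle point shows a barrier in free energy (low modes after Grimme, 1 atm) above the reactant at its lowest located minimum at ωB97M-V/def2-TZVP//B3LYP-D3(BJ)/def2-SVP in the gas phase that comes to 11.6 kcal/mol. Going from electronic energy to free energy (low modes after Grimme, 1 atm) at B3LYP-D3(BJ)/def2-SVP in the gas phase moves the barrier, counted from the reactant at its lowest located minimum, by 0.8 kcal/mol, which counts as about the same. The standard state is the last setting to change. Under the other standard state, the harmonic treatment gives a barrier in free energy (harmonic, 1 M) above the reactant at its lowest located minimum at ωB97M-V/def2-TZVP//B3LYP-D3(BJ)/def2-SVP in the gas phase that comes to 11.6 kcal/mol. The treatment after Grimme gives a barrier in free energy (low modes after Grimme, 1 M) above the reactant at its lowest located minimum at ωB97M-V/def2-TZVP//B3LYP-D3(BJ)/def2-SVP in the gas phase that comes to 11.6 kcal/mol.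

The path ends at the ring-bearing cation. The closure has a reaction energy in electronic energy between the minima at the two ends of the path at ωB97M-V/def2-TZVP//B3LYP-D3(BJ)/def2-SVP in the gas phase that comes to -21.1 kcal/mol. The same path has a reaction energy in electronic energy between the minima at the two ends of the path at B3LYP-D3(BJ)/def2-SVP in the gas phase that comes to -20.5 kcal/mol.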